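`C[N:6]=[C:2]=O.C[NH:5][CH:8]=O`

Look at the bonds that have to be made and broken. N5-C2 forms, N6-C8 forms, and N5-C8 breaks. You start with two molecules, `C[N:6]=[C:2]=O` and `C[NH:5][CH:8]=O`, and you finish with one, `C[N:6]([C:2](=O)[NH:5]C)[CH:8]=O`.

What does that mean in the drawn structures? In the amide, N5 carries a methyl group and a hydrogen and is bonded to the formyl carbon C8. In the other molecule, N6 carries a methyl group and is doubly bonded to C2, which is doubly bonded to oxygen as well. In the product N5 sits on C2 and the formyl group sits on N6. The N6-C2 link drops to a single bond.

Which atoms take part at the saddle point? There are four, N5, C2, N6 and C8, and there they form a ring of four atoms. The saddle point and the minima on both sides of it were optimised at B3LYP-D3(BJ)/def2-SVP; every other level here is a single point on those geometries.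

Now you can put the questions. How high is the barrier? How does the number move when you change the level? Note the convention: what follows is electronic energy at B3LYP-D3(BJ)/def2-SVP in the gas phase wherever nothing else is named, with each barrier counted from the separated molecules.

Take the shift before the barriers. The calculation gives it this way: set against B3LYP-D3(BJ)/def2-SVP, M06-2X/def2-TZVP//B3LYP-D3(BJ)/def2-SVP raises the barrier, counted from the separated molecules, by 2.5 kcal/mol, both in electronic energy in the gas phase.

And the barriers themselves, level after level? According to the calculation, the barrier in electronic energy above the separated molecules in the gas phase, always with the saddle point and the minima on both sides as optimised at B3LYP-D3(BJ)/def2-SVP, comes to 25.1 kcal/mol at B3LYP-D3(BJ)/def2-SVP, 27.6 kcal/mol at M06-2X/def2-TZVP and 26.1 kcal/mol at ωB97M-V/def2-TZVP.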